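The reactant `CC(C)(C)/[CH:6]=[CH:2]\[O:8][CH2:9]/[CH:5]=[CH:1]/C` carries a tert-butyl group on C6 and a methyl group on C1, and these two carbons stand at the ends of the chain C6, C2, O8, C9, C5, C1. The product as drawn is `CC(C)(C)[C@H:6]([C@@H:1](C)[CH:5]=[CH2:9])[CH:2]=[O:8]`. In the reactant, C6 and C2 form a carbon-carbon double bond attached to O8 through C2, and each of these two carbons bears one hydrogen. On the other side of the oxygen, C9 is a methylene group, and next to it C5 and C1 form a second carbon-carbon double bond. The reactant is thus an allyl vinyl ether with a substituent at each end of its chain, and neither drawn structure contains a ring.

Set the two drawings side by side. The tert-butyl group stays on C6 and the methyl group stays on C1, yet these two carbons share no bond in the reactant and are directly bonded in the product. C6-C1 forms and O8-C9 breaks. On the oxygen side, C2-O8 rises to a double bond and C6-C2 drops to a single bond, which gives an aldehyde group on C6. On the other side, C9-C5 rises to a double bond and C5-C1 drops to a single bond, which leaves a vinyl group on C1. This is a Claisen rearrangement, and the one reaction converts the ether into an unsaturated aldehyde. C6 and C1 are both drawn as stereocentres in the product. At the saddle point the six reacting atoms form a ring, and the shape of that ring is a boat.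

No structure was relaxed in a solvent: each number there rests on single points at the gas-phase geometries and is set against the gas phase; energies are electronic, at B3LYP-D3(BJ)/def2-SVP, the barrier counted from the minimum at the reactant end of the path; 0.5 kcal/mol or less counts as about the same. The calculation gives the rearrangement a barrier of 30.8 kcal/mol in the gas phase. The conductor-like model lowers the barrier by 1.7 kcal/mol in acetonitrile and lowers it by 0.8 kcal/mol in toluene. SMD lowers the barrier by 0.8 kcal/mol in acetonitrile and lowers it by 0.1 kcal/mol in toluene: the second counts as about the same as in the gas phase. Between the conductor-like model and SMD the barrier differs most for acetonitrile: by 0.9 kcal/mol, SMD's being the higher. Charges are IAO charges. The labelled atoms are the chain as drawn, C6, C2, O8, C9, C5 and C1; at them C6-C1 forms, O8-C9 breaks, C2-O8 and C9-C5 rise to double bonds, and C6-C2 and C5-C1 drop to single bonds. At the transition state the labelled atoms bear 0.23 e more charge, signs aside, than at the reactant end of the path. In every 100 steps computed alike whose labelled atoms bear over 0.10 e more charge, signs aside, at the transition state, acetonitrile in the conductor-like model lowers the barrier in 64, raises it in 15 and leaves it about the same in 21: this step belongs to the 64 with the lower barrier; in SMD acetonitrile lowers this step's barrier.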